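`[CH2:2]=[N+:6]=[N-:5].Clc1cccc(C[C:9]#[CH:8])c1`

Five atoms, C2, N6, N5, C8 and C9, make up the ring in which the bonds change at the saddle point of `[CH2:2]=[N+:6]=[N-:5].Clc1cccc(C[C:9]#[CH:8])c1>>Clc1cccc(C[C:9]2=[CH:8][N:5]=[N:6][CH2:2]2)c1`. As drawn, from left to right, this step is a 1,3-dipolar cycloaddition of a diazo compound to an alkyne.

What has to be known before any energy can be trusted? Start with the structures. C2 is the diazo carbon with its two hydrogens, and N5 is the terminal nitrogen. C9 is the inner alkyne carbon, bearing the methylene link to the ring with the chlorine, and C8 is the terminal alkyne carbon with its hydrogen. Two bonds form: C2-C9 and N5-C8. C2-N6 drops to a single bond. C9-C8 is drawn triple on the left side and double on the right.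

Which structures carry the numbers? The saddle point and the minima on both sides were optimised at B3LYP-D3(BJ)/def2-SVP, and every other level here is a single point on those structures. What, then, is a barrier worth when it bears the name of one level? How far does it shift when the level changes, and which way? How high does it stand at each level? How much energy separates the two sides of the step?

Here the level is B3LYP-D3(BJ)/def2-SVP in the gas phase, energies are told in electronic energy and a barrier is measured from the separated molecules, save where something else is named.

What does a change of basis set do to the barrier? In electronic energy in the gas phase, the change from B3LYP-D3(BJ)/def2-SVP to B3LYP-D3(BJ)/def2-TZVP//B3LYP-D3(BJ)/def2-SVP raises the barrier, counted from the separated molecules, by 2.3 kcal/mol. What happens at ωB97M-V/def2-TZVP? In electronic energy in the gas phase, the change from B3LYP-D3(BJ)/def2-SVP to ωB97M-V/def2-TZVP//B3LYP-D3(BJ)/def2-SVP raises the barrier, counted from the separated molecules, by 3.6 kcal/mol. A sceptic asks for one more shift. In electronic energy in the gas phase, the change from B3LYP-D3(BJ)/def2-SVP to ωB97X-D/def2-TZVP//B3LYP-D3(BJ)/def2-SVP raises the barrier, counted from the separated molecules, by 5.5 kcal/mol.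

Those are differences; what are the barriers themselves? The calculation starts from a barrier of 13.0 kcal/mol above the separated molecules, in electronic energy at B3LYP-D3(BJ)/def2-SVP in the gas phase. Next comes a barrier of 15.3 kcal/mol above the separated molecules, in electronic energy at B3LYP-D3(BJ)/def2-TZVP//B3LYP-D3(BJ)/def2-SVP in the gas phase. The same saddle point then carries a barrier of 16.6 kcal/mol above the separated molecules, in electronic energy at ωB97M-V/def2-TZVP//B3LYP-D3(BJ)/def2-SVP in the gas phase. The remaining level gives a barrier of 18.5 kcal/mol above the separated molecules, in electronic energy at ωB97X-D/def2-TZVP//B3LYP-D3(BJ)/def2-SVP in the gas phase.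

What about the two ends of the path? The starting figure is a reaction energy of -55.1 kcal/mol between the separate, relaxed molecules of the two sides, in electronic energy at B3LYP-D3(BJ)/def2-SVP in the gas phase. Beside it stands a reaction energy of -50.3 kcal/mol between the separate, relaxed molecules of the two sides, in electronic energy at B3LYP-D3(BJ)/def2-TZVP//B3LYP-D3(BJ)/def2-SVP in the gas phase. After that comes a reaction energy of -56.8 kcal/mol between the separate, relaxed molecules of the two sides, in electronic energy at ωB97M-V/def2-TZVP//B3LYP-D3(BJ)/def2-SVP in the gas phase. The set ends with a reaction energy of -56.2 kcal/mol between the separate, relaxed molecules of the two sides, in electronic energy at ωB97X-D/def2-TZVP//B3LYP-D3(BJ)/def2-SVP in the gas phase.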